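In `C[C:1]#[N+:5][S-:7].FC(F)(F)Oc1ccc([C:3]#[N:8])cc1>>C[c:1]1[n:5][s:7][c:3](-c2ccc(OC(F)(F)F)cc2)[n:8]1`, the bonds C1-N8 and S7-C3 have to form. No bond is drawn as breaking outright, and C1-N5 and N8-C3, each a triple bond on the left, become bonds of a ring on the right. C1 and S7 are the two ends of a chain of three atoms, with N5 in the middle. C1 bears the methyl group, N5 carries a formal positive charge and S7 a formal negative one. In the partner, C3 bears the benzene ring with its trifluoromethoxy group, and N8 is the terminal nitrogen. The drawn product, `Cc1nsc(-c2ccc(OC(F)(F)F)cc2)n1`, holds a five-membered ring of two carbons, two nitrogens and one sulfur, and it has no formal charges. The step drawn here, read from left to right, is a 1,3-dipolar cycloaddition of a nitrile sulfide to a nitrile.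

How high is the saddle point above the two separated molecules, and how far does that number depend on the kind of energy and the method quoted? The level is ωB97M-V/def2-TZVP//B3LYP-D3(BJ)/def2-SVP in the gas phase and the energies are given in electronic energy, unless something else is named; a barrier is counted from the separated molecules. On this basis the step has a barrier in electronic energy above the separated molecules at ωB97M-V/def2-TZVP//B3LYP-D3(BJ)/def2-SVP in the gas phase that comes to 6.9 kcal/mol.

What happens from one kind of energy to the next? The first stop is a barrier in electronic energy with zero-point energy above the separated molecules at ωB97M-V/def2-TZVP//B3LYP-D3(BJ)/def2-SVP in the gas phase that comes to 7.7 kcal/mol. The enthalpy of activation is the difference in enthalpy between the saddle point and the separated reactants. The calculation then places the step at a barrier in enthalpy above the separated molecules at ωB97M-V/def2-TZVP//B3LYP-D3(BJ)/def2-SVP in the gas phase that comes to 7.4 kcal/mol. The next stop is a barrier in free energy (harmonic, 1 atm) above the separated molecules at ωB97M-V/def2-TZVP//B3LYP-D3(BJ)/def2-SVP in the gas phase that comes to 19.4 kcal/mol. A separate treatment of the low modes gives a barrier in free energy (low modes after Grimme, 1 atm) above the separated molecules at ωB97M-V/def2-TZVP//B3LYP-D3(BJ)/def2-SVP in the gas phase that comes to 20.4 kcal/mol. A change of standard state leads to a barrier in free energy (harmonic, 1 M) above the separated molecules at ωB97M-V/def2-TZVP//B3LYP-D3(BJ)/def2-SVP in the gas phase that comes to 17.5 kcal/mol. With the low modes treated as before, the same change leads to a barrier in free energy (low modes after Grimme, 1 M) above the separated molecules at ωB97M-V/def2-TZVP//B3LYP-D3(BJ)/def2-SVP in the gas phase that comes to 18.5 kcal/mol.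

What does the method do when the structures stay as they are? With the saddle point and the minima on both sides kept as optimised at B3LYP-D3(BJ)/def2-SVP, the barrier in electronic energy above the separated molecules in the gas phase comes to 3.3 kcal/mol at B3LYP-D3(BJ)/def2-SVP, 10.7 kcal/mol at B3LYP/6-31G(d), 8.1 kcal/mol at M06-2X/6-311+G(d,p), 7.7 kcal/mol at M06-2X/6-31G(d) and 6.9 kcal/mol at ωB97M-V/def2-TZVP. Each of these can be placed beside the energy of the optimisation itself. Set against B3LYP-D3(BJ)/def2-SVP, B3LYP/6-31G(d)//B3LYP-D3(BJ)/def2-SVP raises the barrier, counted from the separated molecules, by 7.4 kcal/mol, both in electronic energy in the gas phase. Likewise, set against B3LYP-D3(BJ)/def2-SVP, M06-2X/6-31G(d)//B3LYP-D3(BJ)/def2-SVP raises the barrier, counted from the separated molecules, by 4.4 kcal/mol, both in electronic energy in the gas phase. In the same way, set against B3LYP-D3(BJ)/def2-SVP, M06-2X/6-311+G(d,p)//B3LYP-D3(BJ)/def2-SVP raises the barrier, counted from the separated molecules, by 4.8 kcal/mol, both in electronic energy in the gas phase.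

Where does the step lead? The path has a -48.9 kcal/mol reaction energy in electronic energy between the minima at the two ends of the path at ωB97M-V/def2-TZVP//B3LYP-D3(BJ)/def2-SVP in the gas phase. It also has a -43.4 kcal/mol reaction energy in electronic energy between the minima at the two ends of the path at B3LYP-D3(BJ)/def2-SVP in the gas phase.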